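`C[C:2](C)=[C:3]=O.c1coc([C:1]#[CH:6])c1`

Two methyl groups sit on C2 of the ketene `C[C:2](C)=[C:3]=O`, and C2 carries no hydrogen; its neighbour C3 bears no group besides the oxygen. In the alkyne `c1coc([C:1]#[CH:6])c1`, C1 bears a furan ring, attached through the ring carbon next to the ring oxygen, while C6 at the other end of the triple bond carries one hydrogen. The reacting atoms of the two molecules are therefore four carbons with different surroundings: one with two methyl groups, one with an oxygen, one with a furan ring and one with a hydrogen. The reaction as drawn is `C[C:2](C)=[C:3]=O.c1coc([C:1]#[CH:6])c1>>C[C:2]1(C)[C:3](=O)[C:1](c2ccco2)=[CH:6]1`.

As drawn, from left to right, this step is a [2+2] cycloaddition of a ketene with an alkyne to a cyclobutenone.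

The product is `C[C:2]1(C)[C:3](=O)[C:1](c2ccco2)=[CH:6]1`. Reading the two sides atom by atom gives the pairing of the ends. C2, the carbon with the two methyl groups, is joined to C6, the alkyne carbon with the hydrogen, so C2-C6 is a new bond. C3, the carbon with the oxygen, is joined to C1, the alkyne carbon with the furan ring, so C3-C1 is the other new bond. Two bonds form in this step, and both link the ketene to the alkyne. C2-C3 drops to a single bond. C1-C6 drops to a double bond. Going round the new ring, the atoms run C2, C3, C1, C6 and back to C2.

The substituents stay where they stood. C2 keeps both methyl groups and now has four carbon neighbours: the two methyl carbons, C3 and C6. C3 keeps its oxygen as a carbonyl group and has C2 and C1 as its carbon neighbours. C1 keeps the furan ring and C6 keeps its hydrogen, and these two atoms carry the double bond of the product. The product has a four-membered ring, and the five-membered furan ring stands on it as a substituent.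

A bond's progress is the share made of its change in Wiberg bond order from end to end of the path; the energies, electronic, in the gas phase, at B3LYP-D3(BJ)/def2-SVP, count from the complex of the two partners. This step's barrier is 29.2 kcal/mol and its reaction energy -42.4 kcal/mol. The saddle point in numbers: C2-C6 2.76 Å (bond order 0.18) and C3-C1 1.76 Å (bond order 0.53). On the mean the two forming bonds have come 36% of their way at the saddle point; the 39 steps of its class computed alike show a median of 42%, eight of ten between 29% and 46%: this step lies inside that span. Up to a reaction energy of -40.0 kcal/mol, their median, these steps make up the more downhill half, with saddle points at a median of 36%; the other half at 45%: in this class the bonds have come less far at the saddle points of the more downhill steps; this step is of the more downhill half. Taken class by class, 154 classes computed alike: the classes' saddle points lie at a median of 26% in the third with the most downhill median reaction energies (-108.0 kcal/mol to -35.0 kcal/mol), 39% in the middle third, 51% in the third at the uphill end (-10.0 kcal/mol to +38.3 kcal/mol); this step's class, at -40.0 kcal/mol, belongs to the first third; for related steps textbooks know this direction, the more downhill the earlier the saddle point, as the Hammond postulate. Of every 100 steps of this step's class 0 have the bond in C2-C6's place further along at the saddle point, 97 the one in C3-C1's place, and in 3 the two are level or no call can be made; in this step C3-C1 is the further along. A next step of this step's class has 13 points to allow for around the class's median: eight of ten or more of its steps keep within that; less far the more downhill that next step is.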